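Bonds to make and break in `CC(C)C[C:8]#[N+:2][CH-:9][C:3](C#N)=[CH2:1]>>CC(C)C[C:8]1=[N:2][CH:9]=[C:3](C#N)[CH2:1]1`: C8-C1 is the one new bond, and no bond breaks. As drawn, C8-N2 drops to a double bond, C3-C1 drops to a single bond, and C9-C3 rises to a double bond. C8 carries the branched alkyl chain and C3 the cyano group. N2 starts with the formal positive charge and C9 with the formal negative charge, and both end neutral. The product is a five-membered ring holding one nitrogen. As drawn, from left to right, this step is a 1,5-electrocyclisation of a C-vinyl nitrile ylide.

How high is the barrier? And which barrier: what becomes of the number as the kind of energy changes, and where does the count start? Note to self: one saddle point has several correct barriers, so pin down the convention each time. Unless something else is named, an energy here is an electronic energy at ωB97M-V/def2-TZVP on geometries from B3LYP-D3(BJ)/def2-SVP in the gas phase and a barrier is counted from the reactant at its lowest located minimum. The climb to the saddle point comes out as a barrier of 10.1 kcal/mol at ωB97M-V/def2-TZVP//B3LYP-D3(BJ)/def2-SVP in the gas phase, in electronic energy, above the reactant at its lowest located minimum.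

Now walk through the kinds of energy, one term at a time. Zero-point energy is the vibrational energy that a molecule keeps even in its lowest vibrational state. With that term in, the calculation lands on a barrier of 9.8 kcal/mol at ωB97M-V/def2-TZVP//B3LYP-D3(BJ)/def2-SVP in the gas phase, in electronic energy with zero-point energy, above the reactant at its lowest located minimum. Next on the list is enthalpy, with a barrier of 9.2 kcal/mol at ωB97M-V/def2-TZVP//B3LYP-D3(BJ)/def2-SVP in the gas phase, in enthalpy, above the reactant at its lowest located minimum. For free energy, start with the plain harmonic treatment, which has a barrier of 10.6 kcal/mol at ωB97M-V/def2-TZVP//B3LYP-D3(BJ)/def2-SVP in the gas phase, in free energy (harmonic, 1 atm), above the reactant at its lowest located minimum. Switching the low modes to the treatment after Grimme brings a barrier of 10.4 kcal/mol at ωB97M-V/def2-TZVP//B3LYP-D3(BJ)/def2-SVP in the gas phase, in free energy (low modes after Grimme, 1 atm), above the reactant at its lowest located minimum.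

Then the standard state changes, in each treatment. The harmonic case stands at a barrier of 10.6 kcal/mol at ωB97M-V/def2-TZVP//B3LYP-D3(BJ)/def2-SVP in the gas phase, in free energy (harmonic, 1 M), above the reactant at its lowest located minimum. The Grimme case stands at a barrier of 10.4 kcal/mol at ωB97M-V/def2-TZVP//B3LYP-D3(BJ)/def2-SVP in the gas phase, in free energy (low modes after Grimme, 1 M), above the reactant at its lowest located minimum.

The functional behind the geometries gets its own comparison, read as shifts. For enthalpy, the barrier, counted from the reactant at its lowest located minimum, moves by 0.9 kcal/mol when enthalpy takes the place of electronic energy at B3LYP-D3(BJ)/def2-SVP in the gas phase: the two values count as about the same. For free energy with the Grimme treatment, the barrier, counted from the reactant at its lowest located minimum, moves by 0.3 kcal/mol when free energy (low modes after Grimme, 1 atm) takes the place of electronic energy at B3LYP-D3(BJ)/def2-SVP in the gas phase: the two values count as about the same.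

Where does the count start? The reactant is one molecule: there are no separated partners and no complex to count from. Two minima serve as zeros in this calculation: the one used so far, and the one at the reactant end of the path. From that second zero, the climb is a barrier of 9.8 kcal/mol at ωB97M-V/def2-TZVP//B3LYP-D3(BJ)/def2-SVP in the gas phase, in electronic energy, above the minimum at the reactant end of the path.

Now where the step leads. The ring closure has a reaction energy of -52.6 kcal/mol at ωB97M-V/def2-TZVP//B3LYP-D3(BJ)/def2-SVP in the gas phase, in electronic energy, between the minima at the two ends of the path. The geometry functional gives a reaction energy of -44.2 kcal/mol at B3LYP-D3(BJ)/def2-SVP in the gas phase, in electronic energy, between the minima at the two ends of the path.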